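Can you walk me through which bonds change in this imidate, and what barrier the step carries?

Gladly, and we start with the drawing, `FC(F)(F)[C:3](=[NH:4])[O:1][CH2:8]/[CH:2]=[CH:9]\c1cccc(Cl)c1>>FC(F)(F)[C:3]([NH:4][C@H:9](c1cccc(Cl)c1)[CH:2]=[CH2:8])=[O:1]`, where a trifluoromethyl group sits on C3 and a phenyl ring with a chlorine at its meta position sits on C9.

The step drawn here, read from left to right, is a [3,3]-sigmatropic rearrangement of an allylic imidate to an amide (the Overman type).

Take the left side atom by atom. C3 is joined to O1 by a single bond and to N4 by a double bond, and N4 bears one hydrogen. O1 links C3 to C8, a methylene carbon, and C8 is joined to C2. C2 and C9 share a double bond, each of them with one hydrogen, and the drawing places C8 and the aryl ring cis across that bond.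

Now read across to the right side. N4-C9 is the new bond, and O1-C8 breaks. C3-O1 rises to a double bond and N4-C3 drops to a single bond, which makes C3 the carbonyl carbon of the amide, with N4 as its nitrogen. C8-C2 rises to a double bond and C2-C9 drops to a single bond, which makes C8 the methylene end of a vinyl group on C9. C9 then carries N4, C2, the aryl ring and one hydrogen, and the drawing marks it as a stereocentre. At the saddle point the reacting atoms form a ring of six atoms, in the chair shape.

Every structure stays as optimised in the gas phase; a solvent model changes the energy alone; the zero of every barrier is the reactant at its lowest located minimum; all barriers rest on electronic energies from B3LYP-D3(BJ)/def2-SVP.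

For this step a barrier of 33.9 kcal/mol in the gas phase stands beside one of 32.3 kcal/mol in a conductor-like polarizable continuum model of toluene; the shift with the change of medium is -1.6 kcal/mol.

With 395 steps of this class counted, the barrier shifts by a median of -1.0 kcal/mol, in eight of ten steps by -1.7 kcal/mol to -0.2 kcal/mol; this step, itself counted, lies within that span.

Where a further step of this class comes in, the class's rule gives that step's barrier in the conductor-like model of toluene as the one in the gas phase less 1.0 kcal/mol; the margin that goes with the estimate is 0.8 kcal/mol, the farthest that the span runs from its median; such a margin leaves the continuum model's own error aside; with 0.8 kcal/mol of margin on 1.0 kcal/mol, eight cases of ten share the sign of the shift, while its size runs from -1.7 kcal/mol to -0.2 kcal/mol.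

This step's barrier by the rule is 33.9 kcal/mol less 1.0 kcal/mol, which is 32.9 kcal/mol; computed in the conductor-like model of toluene, the barrier is 32.3 kcal/mol, so that 0.6 kcal/mol lies between the two, inside the margin; with nothing taken off the gap would be 1.6 kcal/mol.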